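I start with the drawing. `C[C@@H:8]1[C:9](=O)[CH:4]=[C:2]1c1c(F)c(F)c(F)c(F)c1F>>C/[CH:8]=[C:2](/c1c(F)c(F)c(F)c(F)c1F)[CH:4]=[C:9]=O` is the pentafluorophenyl member. The ring of `C[C@@H:8]1[C:9](=O)[CH:4]=[C:2]1c1c(F)c(F)c(F)c(F)c1F` has four atoms. C8 carries a methyl group and a hydrogen. C9 carries the carbonyl oxygen. C4 carries a hydrogen. C2 carries the pentafluorophenyl ring. Now the other member: `CC(=O)OC[C:2]1=[CH:4][C:9](=O)[C@@H:8]1C` has an acetoxymethyl group on C2, and the rest stays as drawn. One change, and it sits on C2.

Next, the bonds. C9-C8 breaks. C2-C8 rises to a double bond. C4-C2 drops to a single bond. C9-C4 rises to a double bond. C2 is neither end of the breaking bond. It stands next to C8, one of those two ends. In the acetoxymethyl member a methylene stands between C2 and the ester group. In the pentafluorophenyl member the ring is bonded straight to C2.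

What would one expect from these structures? The forecaster reasoned that the methylene would insulate the ester from the forming pi system. It expected the acetoxymethyl group to act as a slightly electron-withdrawing alkyl group. The forecaster pictured charge spreading over C8, C2, C4 and C9 in the transition state. The fluorinated ring should accept that charge as a good pi acceptor. It should stabilize the transition state more than the reactant. The forecaster expected the pentafluorophenyl member to have the lower barrier, and it guessed a size for the gap.

I need energies now. Energies are given in electronic energy at ωB97M-V/def2-TZVP//B3LYP-D3(BJ)/def2-SVP in the gas phase, unless something else is named, and a barrier is counted from the reactant at its lowest located minimum. On the direction: the blind forecast that the pentafluorophenyl member would have the lower barrier does not hold: the barrier in electronic energy above the reactant at its lowest located minimum at ωB97M-V/def2-TZVP//B3LYP-D3(BJ)/def2-SVP in the gas phase for the acetoxymethyl member, 30.6 kcal/mol, is lower than that for the pentafluorophenyl member, 33.7 kcal/mol. The blind forecast of 1.5 kcal/mol for the gap by which the pentafluorophenyl member would lie below the other, both barriers taken in electronic energy above the reactant at its lowest located minimum at ωB97M-V/def2-TZVP//B3LYP-D3(BJ)/def2-SVP in the gas phase, came out 4.6 kcal/mol too large.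

Member against member, then. The barrier in electronic energy above the reactant at its lowest located minimum at ωB97M-V/def2-TZVP//B3LYP-D3(BJ)/def2-SVP in the gas phase of the acetoxymethyl member lies 3.1 kcal/mol below that of the pentafluorophenyl member.

Now I look at the two transition states. I take C9-C8, the one bond that breaks. Bond orders are Wiberg bond orders in the IAO basis, at B3LYP-D3(BJ)/def2-SVP. The two members are about the same in the C9-C8 distance and the share of its change in bond order that C9-C8 has made, all at the transition state.

Where does the step end? The reaction energy in electronic energy between the separate, relaxed molecules of the two sides at ωB97M-V/def2-TZVP//B3LYP-D3(BJ)/def2-SVP in the gas phase for the acetoxymethyl member, -2.3 kcal/mol, is lower than that for the pentafluorophenyl member, 1.3 kcal/mol.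

One check remains on the barriers. The barrier in electronic energy above the reactant at its lowest located minimum at B3LYP-D3(BJ)/def2-SVP in the gas phase for the pentafluorophenyl member, 30.7 kcal/mol, is higher than that for the acetoxymethyl member, 28.4 kcal/mol.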